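I read the drawing. The ring partner is `CC(C)(C)[c:4]1[n:2][n:8][cH:6][n:7][n:1]1`. The ring has six atoms, four of them nitrogen. C4 bears the tert-butyl group, and C6 bears a hydrogen. The other partner in the hydrogen member is `[CH:3]#[CH:10]`, and in the methyl member it is `C[C:3]#[CH:10]`. That is the one change: a hydrogen on C3 becomes a methyl group. The reaction of the hydrogen member is drawn as `CC(C)(C)[c:4]1[n:2][n:8][cH:6][n:7][n:1]1.[CH:3]#[CH:10]>>CC(C)(C)[C@:4]12[N:2]=[N:8][C@H:6]([N:7]=[N:1]1)[CH:10]=[CH:3]2`. I see two bonds form, C4-C3 and C6-C10. The methyl group sits on an atom that gains a bond, and the tert-butyl group sits on the atom at the other end of that bond.

Now what one would expect from these structures. The forecaster reasoned that the methyl group would donate electron density into the triple bond. It expected this to lower the barrier. It also expected a penalty as the methyl group came toward the tert-butyl group on C4. The forecaster judged that this penalty would be partly felt at the saddle point. The forecaster concluded that the electronic gain would outweigh the penalty and that the methyl member would have the lower barrier. It guessed a figure for the gap too.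

Energies are given in electronic energy at ωB97M-V/def2-TZVP//B3LYP-D3(BJ)/def2-SVP in the gas phase and a barrier is counted from the separated molecules, unless something else is named. The blind forecast that the methyl member would have the lower barrier does not hold: the barrier in electronic energy above the separated molecules at ωB97M-V/def2-TZVP//B3LYP-D3(BJ)/def2-SVP in the gas phase for the hydrogen member, 17.7 kcal/mol, is lower than that for the methyl member, 24.4 kcal/mol. On the size of the gap, the blind forecast of 1.5 kcal/mol for the gap by which the methyl member would lie below the other, both barriers taken in electronic energy above the separated molecules at ωB97M-V/def2-TZVP//B3LYP-D3(BJ)/def2-SVP in the gas phase, came out 8.2 kcal/mol too large. With the methyl group on C3, the barrier in electronic energy above the separated molecules at ωB97M-V/def2-TZVP//B3LYP-D3(BJ)/def2-SVP in the gas phase of the methyl member lies 6.7 kcal/mol above that of the hydrogen member.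

I turn to the transition states. I take C4-C3 now, the bond that reaches the carbon with the methyl group. C4-C3 at the transition state of the methyl member, 2.53 Å, is longer than that bond at the transition state of the hydrogen member, 2.23 Å. The bond orders are of Wiberg's kind, in the IAO basis, at B3LYP-D3(BJ)/def2-SVP. The share of its change in bond order that C4-C3 has made at the transition state of the hydrogen member, 29%, is larger than that at the transition state of the methyl member, 23%. The other new bond is C6-C10. C6-C10 at the transition state of the hydrogen member, 2.15 Å, is longer than that bond at the transition state of the methyl member, 1.98 Å. The share of its change in bond order that C6-C10 has made at the transition state of the hydrogen member, 32%, is smaller than that at the transition state of the methyl member, 40%. Each member still needs its own reading. C6-C10 and C4-C3 are about equally far along at the transition state of the hydrogen member, and at the transition state of the methyl member, C4-C3 is less advanced than C6-C10. Where on the path do the saddle points sit? The transition state is early in both members.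

Now where the step ends. The products are `CC(C)(C)[C@:4]12[CH:3]=[CH:10][C@H:6]([N:8]=[N:2]1)[N:7]=[N:1]2` for the hydrogen member and `C[C:3]1=[CH:10][C@H:6]2[N:8]=[N:2][C@:4]1(C(C)(C)C)[N:1]=[N:7]2` for the methyl member. C3-C10 is drawn as a double bond there, and so are N1-N7 and N2-N8. The reaction energy in electronic energy between the separate, relaxed molecules of the two sides at ωB97M-V/def2-TZVP//B3LYP-D3(BJ)/def2-SVP in the gas phase for the hydrogen member, -41.5 kcal/mol, is lower than that for the methyl member, -35.3 kcal/mol.

Which distance at the transition state goes with the barrier in this pair?

In this pair the lower barrier in electronic energy above the separated molecules at ωB97M-V/def2-TZVP//B3LYP-D3(BJ)/def2-SVP in the gas phase goes with the longer C6-C10 distance at the transition state.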